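`O=[C:6]([N:4]=[N+:2]=[N-:5])[CH2:9]C1CC1>>[N:5]#[N:2].O=[C:6]=[N:4][CH2:9]C1CC1`

`CC(=O)OC[CH2:9][C:6](=O)[N:4]=[N+:2]=[N-:5]>>CC(=O)OC[CH2:9][N:4]=[C:6]=O.[N:2]#[N:5]`

Read from left to right, both reactions drawn here are of one class: each is a Curtius rearrangement.

The single change between the two structures is the group on C9: a cyclopropyl ring in the cyclopropyl member, an acetoxymethyl group in the acetoxymethyl member. Each reactant is an acyl azide, in which C6 carries the carbonyl oxygen, the methylene carbon C9 and the azide chain of N4, N2 and N5, with N4 bound to C6. In the cyclopropyl member, C9 is bound to one carbon of a three-membered ring. In the acetoxymethyl member, C9 is bound to a methylene carbon that carries the ester oxygen of an acetate. The same bonds change in both reactions as drawn. The bond C9-N4 forms, and C9-C6 and N4-N2 break. C6-N4 rises to a double bond, and N2-N5 ends as the triple bond of dinitrogen. C9 is thus an atom that gains one bond and loses one. The varied group is bound directly to it, and no atom of that group forms or breaks a bond. Each reaction gives dinitrogen, from N2 and N5, and an isocyanate, in which C6 stands between the oxygen and N4, and N4 carries C9 with its group.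

The geometries come from the gas phase for both media; electronic energy and the level B3LYP-D3(BJ)/def2-SVP apply to every barrier here; either member's barrier starts from the reactant at its lowest located minimum; no lower barrier is named where the two lie within 1.0 kcal/mol.

In the gas phase one finds a barrier of 34.9 kcal/mol for the cyclopropyl member and of 36.1 kcal/mol for the acetoxymethyl member: the two lie 1.2 kcal/mol apart, and the cyclopropyl member has the lower barrier.

The barriers in a conductor-like polarizable continuum model of toluene are 34.3 kcal/mol for the cyclopropyl member and 35.7 kcal/mol for the acetoxymethyl member: the cyclopropyl member has the lower barrier, by 1.4 kcal/mol.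

The cyclopropyl member's barrier moves by -0.6 kcal/mol from the gas phase to the conductor-like model of toluene, the acetoxymethyl member's by -0.4 kcal/mol; the gap, the acetoxymethyl member's barrier less the cyclopropyl member's, goes from +1.2 kcal/mol to +1.4 kcal/mol: a move of 0.2 kcal/mol.

With 238 pairs of 183 reactions of this class counted, a gap moves by 0.1 kcal/mol in the median where a barrier moves by 0.8 kcal/mol (sizes alone), and by 0.3 kcal/mol or less in eight pairs of ten; the order that is called in the gas phase, in 100 pairs, stands in the conductor-like model of toluene in 91, is turned round in none and is too close to call in 9; the class's count takes in this pair too.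

For a further pair of this class, the gap in the conductor-like model of toluene is estimated as the gap in the gas phase, plus or minus 0.3 kcal/mol in eight cases of ten; a barrier by itself moves by 0.8 kcal/mol in the median, at least twice as far as a gap (0.1 kcal/mol); these numbers leave aside how near the continuum model comes to the truth.

For this pair the gap's move is 0.2 kcal/mol: within the 0.3 kcal/mol that covers eight cases of ten; and the order stands: the lower barrier is the cyclopropyl member's in the gas phase and in the conductor-like model of toluene.

How often such an estimate holds was counted on some computed cases of the class; for further cases it may hold less often.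

On the same geometries the more reliable ωB97M-V/def2-TZVP gives gas-phase barriers of 26.9 kcal/mol for the cyclopropyl member and 28.1 kcal/mol for the acetoxymethyl member.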